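What does "the barrier" of the step below mean, and how far does its number depend on the way it is counted?

The reactant `C[C:5]1=[CH:9][CH:1]=[C:8](C)[CH2:7][S:6](=O)(=O)[CH2:4]1` is a seven-membered ring. The sulfur atom S6 bears two oxygens and stands between the methylene carbons C4 and C7. Beside these stand C5 and C8, each bearing a methyl group, and C9 and C1 bear one hydrogen each and complete the ring. The reaction as drawn is `C[C:5]1=[CH:9][CH:1]=[C:8](C)[CH2:7][S:6](=O)(=O)[CH2:4]1>>C[C:5](/[CH:9]=[CH:1]\[C:8](C)=[CH2:7])=[CH2:4].O=[S:6]=O`. C7-S6 and C4-S6 break, which frees the sulfur with its two oxygens as `O=S=O`. In the carbon chain that remains, C8-C1 and C9-C5 each drop to a single bond, while C7-C8, C1-C9 and C5-C4 each rise to a double bond. C4 and C7 end up as the methylene ends of `[CH2:4]=[C:5](C)/[CH:9]=[CH:1]\[C:8](=[CH2:7])C`, with the methyl groups still on C5 and C8. The step drawn here, read from left to right, is a cheletropic loss of sulfur dioxide from a 2,7-dihydrothiepine 1,1-dioxide to a hexa-1,3,5-triene whose middle double bond is cis along the chain.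

Three questions stand open. How high is the saddle point above the reactant? From which point is that height counted? What do other levels and media make of the same structures?

Barriers are counted from the reactant at its lowest located minimum; unless something else is named they are given in electronic energy, in the gas phase, at ωB97M-V/def2-TZVP//B3LYP-D3(BJ)/def2-SVP. On this count the step has a 38.9 kcal/mol barrier at ωB97M-V/def2-TZVP//B3LYP-D3(BJ)/def2-SVP in the gas phase, in electronic energy, above the reactant at its lowest located minimum.

One molecule enters the step, so the zero lies at the reactant, and a second starting point stands beside its lowest minimum: the minimum at the reactant end of the path. The count from there yields a 38.9 kcal/mol barrier at ωB97M-V/def2-TZVP//B3LYP-D3(BJ)/def2-SVP in the gas phase, in electronic energy, above the minimum at the reactant end of the path.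

Now the level of theory, on the same geometries. Side by side, one set of structures, the saddle point and the minima on both sides as optimised at B3LYP-D3(BJ)/def2-SVP, gives a barrier in electronic energy above the reactant at its lowest located minimum in the gas phase of 22.0 kcal/mol at B3LYP-D3(BJ)/def2-SVP, 33.9 kcal/mol at M06-2X/6-31G(d), 32.5 kcal/mol at ωB97X-D/6-311+G(d,p), 32.2 kcal/mol at ωB97X-D/def2-SVP and 38.9 kcal/mol at ωB97M-V/def2-TZVP. Against the geometry's own level, in electronic energy in the gas phase, the change from B3LYP-D3(BJ)/def2-SVP to M06-2X/6-31G(d)//B3LYP-D3(BJ)/def2-SVP raises the barrier, counted from the reactant at its lowest located minimum, by 11.9 kcal/mol. In the same comparison, in electronic energy in the gas phase, the change from B3LYP-D3(BJ)/def2-SVP to ωB97X-D/6-311+G(d,p)//B3LYP-D3(BJ)/def2-SVP raises the barrier, counted from the reactant at its lowest located minimum, by 10.5 kcal/mol. Likewise, in electronic energy in the gas phase, the change from B3LYP-D3(BJ)/def2-SVP to ωB97X-D/def2-SVP//B3LYP-D3(BJ)/def2-SVP raises the barrier, counted from the reactant at its lowest located minimum, by 10.2 kcal/mol.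

Last comes the medium. For the first solvent, the barrier, counted from the reactant at its lowest located minimum, moves by 0.0 kcal/mol, which counts as about the same, on the way from the gas phase into a conductor-like polarizable continuum model of acetonitrile, at B3LYP-D3(BJ)/def2-SVP, in electronic energy, and the barrier, counted from the reactant at its lowest located minimum, moves by 0.3 kcal/mol, which counts as about the same, on the way from the gas phase into the SMD (solvation model based on density) continuum model of acetonitrile, at B3LYP-D3(BJ)/def2-SVP, in electronic energy. For the second solvent, the barrier, counted from the reactant at its lowest located minimum, moves by 0.2 kcal/mol, which counts as about the same, on the way from the gas phase into a conductor-like polarizable continuum model of toluene, at B3LYP-D3(BJ)/def2-SVP, in electronic energy, and the barrier, counted from the reactant at its lowest located minimum, moves by 0.3 kcal/mol, which counts as about the same, on the way from the gas phase into the SMD (solvation model based on density) continuum model of toluene, at B3LYP-D3(BJ)/def2-SVP, in electronic energy.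

Where does the step lead? The reaction has a 23.2 kcal/mol reaction energy at ωB97M-V/def2-TZVP//B3LYP-D3(BJ)/def2-SVP in the gas phase, in electronic energy, between the minima at the two ends of the path. It also shows a 13.0 kcal/mol reaction energy at B3LYP-D3(BJ)/def2-SVP in the gas phase, in electronic energy, between the minima at the two ends of the path.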